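What I look at before anything else is what hangs on the reacting atoms in `COC(=O)[C:2](C)=[N+:8]=[N-:3].FC[C:9]#[CH:6]>>COC(=O)[C@@:2]1(C)[N:8]=[N:3][CH:6]=[C:9]1CF`. The diazo carbon C2 carries a methyl group and a methyl ester group, and N8 and N3 run on from it as the middle and end nitrogens of the diazo unit. On the alkyne, C6 is the open end and holds one hydrogen, while C9 carries the fluoromethyl group. Two bonds have to form: C2-C9 and N3-C6. In the drawing C2-N8 drops to a single bond, and C9-C6 is triple on the left and double on the right. The product is a five-membered ring of C2, N8, N3, C6 and C9, and the fluoromethyl group stands on C9, right next to C2. That ring carbon C2 ends up with four neighbours: the methyl group, the ester group, N8 and C9.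

As drawn, from left to right, this step is a 1,3-dipolar cycloaddition of a diazo compound to an alkyne.

The saddle point and the minima on both sides were optimised at B3LYP-D3(BJ)/def2-SVP. At that saddle point the reacting atoms form a ring of five atoms. Every other level here is a single point on those structures: the atoms stay where they are, and only the energy is worked out again. When I plan a reaction, I have to read a barrier in a paper as a barrier at some level. So how high is this one, and how far does the number differ from level to level? Unless something else is named, an energy here is an electronic energy at B3LYP-D3(BJ)/def2-SVP in the gas phase and a barrier is counted from the separated molecules.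

The dispersion term is the place to begin. At B3LYP-D3(BJ)/def2-SVP, in electronic energy, the D3(BJ) dispersion term lowers the barrier, counted from the separated molecules, by 7.9 kcal/mol. Next comes a change of basis set alone, and going from B3LYP-D3(BJ)/def2-SVP to B3LYP-D3(BJ)/def2-TZVP//B3LYP-D3(BJ)/def2-SVP, in electronic energy in the gas phase, raises the barrier, counted from the separated molecules, by 3.3 kcal/mol. Changing functional and basis set at once, going from B3LYP-D3(BJ)/def2-SVP to M06-2X/def2-TZVP//B3LYP-D3(BJ)/def2-SVP, in electronic energy in the gas phase, raises the barrier, counted from the separated molecules, by 6.1 kcal/mol. With the basis set kept and the functional changed, going from B3LYP-D3(BJ)/def2-SVP to PBE0-D3(BJ)/def2-SVP//B3LYP-D3(BJ)/def2-SVP, in electronic energy in the gas phase, moves the barrier, counted from the separated molecules, by 0.6 kcal/mol: the two values count as about the same. For the remaining level, which changes functional and basis set at once, going from B3LYP-D3(BJ)/def2-SVP to PBE0-D3(BJ)/def2-TZVP//B3LYP-D3(BJ)/def2-SVP, in electronic energy in the gas phase, raises the barrier, counted from the separated molecules, by 2.1 kcal/mol.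

Now the barriers themselves, in the same order of levels. The barrier in electronic energy above the separated molecules in the gas phase, always with the saddle point and the minima on both sides as optimised at B3LYP-D3(BJ)/def2-SVP, comes to 11.9 kcal/mol at B3LYP-D3(BJ)/def2-SVP, 19.8 kcal/mol at B3LYP/def2-SVP, 15.2 kcal/mol at B3LYP-D3(BJ)/def2-TZVP, 18.0 kcal/mol at M06-2X/def2-TZVP, 11.3 kcal/mol at PBE0-D3(BJ)/def2-SVP and 14.0 kcal/mol at PBE0-D3(BJ)/def2-TZVP.

And the two ends of the step, the ring set against the diazo compound and the alkyne apart? Counting from the two starting molecules, the calculation arrives at a -49.0 kcal/mol reaction energy at B3LYP-D3(BJ)/def2-SVP in the gas phase, in electronic energy, between the separate, relaxed molecules of the two sides. Leaving out the dispersion term, there stands a -41.2 kcal/mol reaction energy at B3LYP/def2-SVP//B3LYP-D3(BJ)/def2-SVP in the gas phase, in electronic energy, between the separate, relaxed molecules of the two sides. Next in the same order come a -41.6 kcal/mol reaction energy at B3LYP-D3(BJ)/def2-TZVP//B3LYP-D3(BJ)/def2-SVP in the gas phase, in electronic energy, between the separate, relaxed molecules of the two sides and a -45.3 kcal/mol reaction energy at M06-2X/def2-TZVP//B3LYP-D3(BJ)/def2-SVP in the gas phase, in electronic energy, between the separate, relaxed molecules of the two sides. The remaining two are a -57.0 kcal/mol reaction energy at PBE0-D3(BJ)/def2-SVP//B3LYP-D3(BJ)/def2-SVP in the gas phase, in electronic energy, between the separate, relaxed molecules of the two sides and a -51.4 kcal/mol reaction energy at PBE0-D3(BJ)/def2-TZVP//B3LYP-D3(BJ)/def2-SVP in the gas phase, in electronic energy, between the separate, relaxed molecules of the two sides.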